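Look at the groups before anything else, and you can read them off the labelled reaction `C[C@@:4]1(c2ccc(F)cc2)[CH2:3][C:1](=O)[O:9]1>>C[C:4](c1ccc(F)cc1)=[CH2:3].O=[C:1]=[O:9]`. What sits on C4? You find a methyl group, a fluorophenyl ring with its fluorine opposite the point of attachment, and the ring oxygen O9, so C4 carries no hydrogen. Next to it stands C3, a methylene carbon with two hydrogens. And C1? It is a carbonyl carbon, bonded to C3 and to O9, and its double-bonded oxygen stands outside the ring. The reactant is a ring of four atoms, three carbons and one oxygen. You can walk round it from C4 to C3, on to C1, on to O9 and back to C4. The carbonyl oxygen, C1 and O9 make up an ester group, and that ester is closed into the ring.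

Now turn to the right-hand side. What has become of the ring? You see two separate molecules, the alkene `[CH2:3]=[C:4](C)c1ccc(F)cc1` and carbon dioxide `O=[C:1]=[O:9]`. In the alkene, C4 still holds its methyl group and its fluorophenyl ring, and C3 is a methylene end. Carbon dioxide holds C1, O9 and the carbonyl oxygen. How many bonds must go? Two: C3-C1 breaks and C4-O9 breaks. What about the other two ring bonds? C3-C4 rises to a double bond, and O9-C1 rises to a double bond. Every bond of the ring changes, then, and you have one reaction step with one saddle point between the reactant and the two products. How high does that saddle point stand?

Energies are electronic, at B3LYP-D3(BJ)/def2-SVP; the barrier is counted from the minimum at the reactant end of the path; each number in a solvent rests on single points at the gas-phase geometries and is set against the gas phase; 0.5 kcal/mol or less counts as about the same. For this step the calculation finds a barrier of 30.0 kcal/mol in the gas phase. In acetonitrile the conductor-like model lowers the barrier by 7.1 kcal/mol and SMD lowers it by 6.4 kcal/mol. In toluene the conductor-like model lowers the barrier by 3.6 kcal/mol and SMD lowers it by 3.1 kcal/mol. Acetonitrile leaves the barrier 3.5 kcal/mol below where toluene leaves it, both in the conductor-like model. The charges are IAO charges. The labelled atoms are C1, C3, C4 and O9, the atoms of the ring in the reactant as drawn; at them C3-C1 and C4-O9 break, and C3-C4 and O9-C1 rise to double bonds. At the transition state the labelled atoms bear 0.22 e more charge, signs aside, than at the reactant end of the path. Of every 100 steps computed alike whose labelled atoms bear over 0.10 e more charge, signs aside, at the transition state, acetonitrile in the conductor-like model lowers the barrier in 64, leaves it about the same in 20 and raises it in 16: this step is one of the 64 with the lower barrier; in SMD acetonitrile lowers this step's barrier.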